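`c1cc([C:7]#[N+:6][S-:2])ccc1C1CC1.Cl[C:4]#[CH:5]`

Two bonds have to be made, C7-C5 and S2-C4, and none has to be broken, in `c1cc([C:7]#[N+:6][S-:2])ccc1C1CC1.Cl[C:4]#[CH:5]>>Cl[c:4]1[s:2][n:6][c:7](-c2ccc(C3CC3)cc2)[cH:5]1`. As drawn, from left to right, this step is a 1,3-dipolar cycloaddition of a nitrile sulfide to an alkyne. The nitrile sulfide is a chain of three atoms: C7 is triple-bonded to N6, and N6 is single-bonded to S2. N6 carries the formal positive charge and S2 the formal negative charge. C7 and S2 are the two ends of this chain, so these are the atoms that take up the new bonds. Beyond N6, C7 bears a benzene ring, and para to C7 that ring carries a cyclopropyl group, a ring of three carbons that stays as drawn through the step. S2 bears nothing beyond N6. The second molecule, chloroacetylene, is an alkyne of two carbons, with C4 triple-bonded to C5. C4 bears the chlorine atom and C5 bears the hydrogen atom. The drawn product fixes the pairing of the ends: C7, the carbon with the aryl group, bonds to C5, the carbon with the hydrogen, and S2 bonds to C4, the carbon with the chlorine. S2 and N6 stay joined. C7-N6 and C5-C4 are each drawn triple on the left and as bonds of a ring on the right. The product is an isothiazole, a neutral five-membered ring of S2, N6, C7, C5 and C4, in which C4 bears the chlorine beside sulfur, C7 bears the cyclopropylphenyl group beside nitrogen, and C5 keeps its hydrogen. Gas phase, electronic energies, barriers from the separated molecules; the geometries come from B3LYP-D3(BJ)/def2-SVP. 15.3 kcal/mol at B3LYP/def2-SVP, 8.6 kcal/mol at B3LYP-D3(BJ)/def2-SVP: this step's barrier moves by -6.7 kcal/mol between the two. Of its class 298 steps are computed alike: for them that move has a median of -8.1 kcal/mol, and eight of ten lie between -10.0 kcal/mol and -6.1 kcal/mol: this step lies inside that span. The barrier at B3LYP/def2-SVP with the class's median added came within 2.0 kcal/mol of the barrier at B3LYP-D3(BJ)/def2-SVP in eight of ten or more of these steps: allow for as much on a next step of the class. For this step the sum is 7.2 kcal/mol and the barrier at B3LYP-D3(BJ)/def2-SVP 8.6 kcal/mol: 1.4 kcal/mol apart, within the allowance.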